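I start where the forecaster started. It could see the structures, the bonds that change, the level and the medium. It could see no number of the calculation. So I read the drawing first.

The step as drawn is `N#Cc1cccc([C@@H:2]([CH3:9])[O:5][CH:7]=[O:3])c1>>N#Cc1cccc([CH:2]=[CH2:9])c1.[O:5]=[CH:7][OH:3]`. The step drawn here, read from left to right, is an ester pyrolysis (syn elimination of an acid from a carboxylic or carbonic ester).

On the left, C2 carries the aryl ring, the methyl carbon C9 and the ester oxygen O5. O5 is joined to C7, and C7 carries O3 as a double-bonded oxygen. H9 is bonded to C9. The cyano group stands on the ring, meta to C2. I commit to the drawn changes. H9-O3 forms. H9-C9 breaks. C2-O5 breaks. C9-C2 rises to a double bond, O5-C7 rises to a double bond, and C7-O3 drops to a single bond.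

The forecaster reasoned that positive charge on C2 would be eased by the aryl ring. It expected the barrier to come down for that. It thought the cyano group would push the barrier up a little. It thought the meta place of that group would keep the effect small. It judged that the formate would lend the hydrogen transfer slightly less help. The forecaster concluded with a single figure for the barrier. It pictured H9 between C9 and O3, slightly closer to O3. It reasoned that the carbon-oxygen cleavage would run ahead of the hydrogen transfer. It expected the alkene to be largely formed in geometry. It concluded that the transition state should be central overall.

Now the calculation. The path has a single stage. The saddle point has a single imaginary frequency of 1156i cm-1. I ask which bonds move in that mode. Of the stretching of the three forming and breaking bonds in the imaginary mode, H9-O3 makes up 54%. Of the stretching of the three forming and breaking bonds in the imaginary mode, H9-C9 makes up 45%. Then the heavy-atom bond. Of the stretching of the three forming and breaking bonds in the imaginary mode, C2-O5 makes up 1%.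

Next I follow H9 away from C9. The reactant has H9-C9 at 1.10 Å at the reactant end of the path. The optimised saddle point has H9-C9 at 1.27 Å at the transition state. The forecast of 1.35 Å for H9-C9 came out 0.08 Å too long, which counts as a hit.

I go to the other side of the hydrogen. Formic acid ends with H9-O3 at 0.98 Å at the product end of the path. In the computed saddle point I find H9-O3 at 1.38 Å at the transition state. The forecast of 1.25 Å for H9-O3 came out 0.13 Å too short.

Then the carbon-oxygen bond that breaks. It begins with C2-O5 at 1.46 Å at the reactant end of the path and stands with C2-O5 at 2.14 Å at the transition state.

I want to know how far each bond has come. Charges are IAO charges and bond orders are Wiberg bond orders in the IAO basis, at B3LYP-D3(BJ)/def2-SVP. I write down an H9-O3 bond order of 0.31 at the transition state, an H9-C9 bond order of 0.53 and a C2-O5 bond order of 0.27. The remaining ring bonds show a C9-C2 bond order of 1.32, an O5-C7 bond order of 1.49 and a C7-O3 bond order of 1.46. I turn the three drawn changes into progress. H9-O3 has covered 39% of the way to its product bond order. H9-C9 has covered 46% of the way to its product bond order. C2-O5 has covered 69% of the way to its product bond order. The three forming and breaking bonds have made 51% of their change in bond order on average. I also note a synchronicity of 0.82 at the transition state. The blind forecast that the transition state would be central holds: the saddle point is central.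

Now the energy. The level is ωB97M-V/def2-TZVP//B3LYP-D3(BJ)/def2-SVP in the gas phase and the energies are given in enthalpy, unless something else is named; a barrier is counted from the minimum at the reactant end of the path. I begin with the two ends of the path. The step has a reaction energy in enthalpy between the minima at the two ends of the path at ωB97M-V/def2-TZVP//B3LYP-D3(BJ)/def2-SVP in the gas phase that comes to 8.9 kcal/mol.

Does the surrounding medium change the climb? Going from the gas phase to a conductor-like polarizable continuum model of acetonitrile at B3LYP-D3(BJ)/def2-SVP, in electronic energy, lowers the barrier, counted from the reactant at its lowest located minimum, by 1.5 kcal/mol. Going from the gas phase to a conductor-like polarizable continuum model of toluene at B3LYP-D3(BJ)/def2-SVP, in electronic energy, moves the barrier, counted from the reactant at its lowest located minimum, by 0.8 kcal/mol, which counts as about the same.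

Then the climb itself, one functional after the other. Keeping the structures of the saddle point and of the minima on both sides as B3LYP-D3(BJ)/def2-SVP gave them, the barrier in enthalpy above the minimum at the reactant end of the path in the gas phase is 37.6 kcal/mol at B3LYP-D3(BJ)/def2-SVP, 35.9 kcal/mol at B3LYP-D3(BJ)/def2-TZVP, 46.1 kcal/mol at M06-2X/def2-TZVP, 42.3 kcal/mol at ωB97X-D/def2-TZVP and 43.2 kcal/mol at ωB97M-V/def2-TZVP. The blind forecast of 43.0 kcal/mol for the barrier in enthalpy above the minimum at the reactant end of the path at ωB97M-V/def2-TZVP//B3LYP-D3(BJ)/def2-SVP in the gas phase came out 0.2 kcal/mol too low, which counts as a hit.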